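On seeing `C[C:7](=[O:5])[NH:4][N:6]([CH3:8])O`, the forecaster pictured a hydrogen of the methyl group passed round a closed loop of atoms to the carbonyl oxygen. The structures as drawn allow that reading. H8 sits on C8, C8 is joined to N6, N6 to N4, N4 to C7, and C7 carries O5. In `C[C:7](=[O:5])[NH:4][N:6](O)[CH3:8]>>O[N:6]=[CH2:8].[H]/[N:4]=[C:7](/C)[OH:5]` the bond O5-H8 forms, C8-H8 breaks and N6-N4 breaks, and the molecule parts into `C=NO` and `[H]/N=C(/C)O`.

What has to be known about such a step? How high the barrier is, how far the two breaking bonds are stretched at the saddle point, and where along the path that saddle point lies.

On the barrier, the forecaster reasoned that a single bond between two nitrogen atoms is weak to begin with. It thought the hydroxyl group on N6 and the acyl group on N4 would weaken that bond further. The forecaster argued that the lone pair on the neighbouring nitrogen should loosen the methyl hydrogen. The carbonyl oxygen was expected to accept that hydrogen readily. Against these aids the forecaster assumed a cost for giving up the amide and making an imidic acid. From this balance it expected a barrier below that of an all-carbon relative of the step.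

On the geometry, the forecaster pictured all the bonds changing at an even pace. The bond from carbon to hydrogen should then be clearly stretched, and the bond between the nitrogen atoms should be elongated to a like degree. The forecaster judged that the two sides of the reaction would differ only slightly in energy. The saddle point should therefore lie in the middle of the path.

Now to what can be checked, geometry to begin with. How long is the bond between carbon and hydrogen when it starts out? The optimised structure has C8-H8 at 1.10 Å at the reactant end of the path. At the saddle point the same bond appears as C8-H8 at 1.22 Å at the transition state. The forecast of 1.38 Å for C8-H8 came out 0.16 Å too long.

What of the link between the two nitrogen atoms? It starts with N6-N4 at 1.38 Å at the reactant end of the path, and the saddle point shows N6-N4 at 2.20 Å at the transition state. On this distance, the forecast of 1.95 Å for N6-N4 came out 0.25 Å too short. The receiving end of the transfer is O5-H8 at 1.45 Å, to be set beside O5-H8 at 0.99 Å at the product end of the path.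

Lengths of different bonds are awkward to set against one another, and a common scale is needed. For what comes next, charges are IAO charges and bond orders are Wiberg bond orders in the IAO basis, at B3LYP-D3(BJ)/def2-SVP. On that scale, C8-H8 has made 34% of its change in bond order at the transition state, and O5-H8 has made 33% of its change in bond order. For the third bond, N6-N4 has made 66% of its change in bond order. The forecaster's guess that all the bonds would change at an even pace does not hold. The direct comparison of the two breaking bonds is this: the bond order of C8-H8 at the transition state, 0.63, is larger than that of N6-N4, 0.35. As to sequence, along the path C8-H8 lags behind N6-N4, and along the path N6-N4 changes before O5-H8. How many stages does this take? In the calculation, the path runs in one stage.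

Where, then, does the saddle point lie? Averaged, the three forming and breaking bonds have made 45% of their change in bond order on average at the transition state. The blind forecast that the transition state would be central holds: the saddle point is central.

The energy remains, and it needs a convention: barriers are counted from the minimum at the reactant end of the path; unless something else is named they are given in electronic energy, in the gas phase, at ωB97M-V/def2-TZVP//B3LYP-D3(BJ)/def2-SVP. Between the ends, the computed profile has a reaction energy of -5.2 kcal/mol in electronic energy between the minima at the two ends of the path at ωB97M-V/def2-TZVP//B3LYP-D3(BJ)/def2-SVP in the gas phase. How high is the climb in between? The saddle point stands at a barrier of 52.6 kcal/mol in electronic energy above the minimum at the reactant end of the path at ωB97M-V/def2-TZVP//B3LYP-D3(BJ)/def2-SVP in the gas phase. Set against that figure, the blind forecast of 39.0 kcal/mol for the barrier in electronic energy above the minimum at the reactant end of the path at ωB97M-V/def2-TZVP//B3LYP-D3(BJ)/def2-SVP in the gas phase came out 13.6 kcal/mol too low.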